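`CO[C:7]([O:8][C@H:4](C=O)[CH:1]=[CH2:6])=[CH2:2]`

Two bonds carry this step. C2-C6 forms between the two methylene ends, and O8-C4 breaks, which frees the allylic carbon from its oxygen. The rest of the framework shifts around them. C7-O8 rises to a double bond and becomes the ester carbonyl. C4-C1 rises to a double bond next to the aldehyde. C2-C7 drops to a single bond, and C1-C6 drops to a single bond. Written out, the step is `CO[C:7]([O:8][C@H:4](C=O)[CH:1]=[CH2:6])=[CH2:2]>>CO[C:7](=[O:8])[CH2:2][CH2:6]/[CH:1]=[CH:4]/C=O`. The starting material `C=C[C@@H](C=O)OC(=C)OC` is one open chain, and it ends as another open chain, `COC(=O)CC/C=C/C=O`. At the transition state the reacting atoms form a ring of six, a chair, with the aldehyde carbonyl s-trans to the forming C4-C1 double bond.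

How high is the climb to that chair? And when someone quotes the barrier for it, which number do they mean? One saddle point can be described by several kinds of energy, each of them correct.

A convention comes before any number: energies are given in electronic energy at ωB97M-V/def2-TZVP//B3LYP-D3(BJ)/def2-SVP in the gas phase, unless something else is named, and a barrier is counted from the reactant at its lowest located minimum. Starting from the bare energy of the electrons, the calculation finds a 24.3 kcal/mol barrier in electronic energy above the reactant at its lowest located minimum at ωB97M-V/def2-TZVP//B3LYP-D3(BJ)/def2-SVP in the gas phase.

What does the zero-point energy do to this figure? In the computed frequencies, going from electronic energy to electronic energy with zero-point energy at B3LYP-D3(BJ)/def2-SVP in the gas phase lowers the barrier, counted from the reactant at its lowest located minimum, by 1.1 kcal/mol. The climb then stands as a 23.2 kcal/mol barrier in electronic energy with zero-point energy above the reactant at its lowest located minimum at ωB97M-V/def2-TZVP//B3LYP-D3(BJ)/def2-SVP in the gas phase.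

The thermal terms come next. Here going from electronic energy to enthalpy at B3LYP-D3(BJ)/def2-SVP in the gas phase lowers the barrier, counted from the reactant at its lowest located minimum, by 1.4 kcal/mol. The optimised structures give a 22.9 kcal/mol barrier in enthalpy above the reactant at its lowest located minimum at ωB97M-V/def2-TZVP//B3LYP-D3(BJ)/def2-SVP in the gas phase.

Now the free energy, the quantity a rate depends on. With every vibration treated as harmonic, going from electronic energy to free energy (harmonic, 1 atm) at B3LYP-D3(BJ)/def2-SVP in the gas phase moves the barrier, counted from the reactant at its lowest located minimum, by 0.2 kcal/mol, which counts as about the same. That reading of the saddle point is a 24.1 kcal/mol barrier in free energy (harmonic, 1 atm) above the reactant at its lowest located minimum at ωB97M-V/def2-TZVP//B3LYP-D3(BJ)/def2-SVP in the gas phase.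

The softest vibrations of an open chain can be handled in another way. How does the number respond to that choice? For this molecule, going from electronic energy to free energy (low modes after Grimme, 1 atm) at B3LYP-D3(BJ)/def2-SVP in the gas phase moves the barrier, counted from the reactant at its lowest located minimum, by 0.7 kcal/mol, which counts as about the same. The corresponding value is a 23.5 kcal/mol barrier in free energy (low modes after Grimme, 1 atm) above the reactant at its lowest located minimum at ωB97M-V/def2-TZVP//B3LYP-D3(BJ)/def2-SVP in the gas phase.

The last choice is the standard state. For a dissolved species the standard state of a free energy is a fixed reference concentration of one mole per litre, in place of the reference pressure used for a gas. With the soft modes still treated after Grimme, the chair lies at a 23.5 kcal/mol barrier in free energy (low modes after Grimme, 1 M) above the reactant at its lowest located minimum at ωB97M-V/def2-TZVP//B3LYP-D3(BJ)/def2-SVP in the gas phase. Back with the plain harmonic treatment, the same saddle point comes out as a 24.1 kcal/mol barrier in free energy (harmonic, 1 M) above the reactant at its lowest located minimum at ωB97M-V/def2-TZVP//B3LYP-D3(BJ)/def2-SVP in the gas phase.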